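`FC(F)(F)[C:8]#[N+:5][S-:7].CO[C@@H](C)[CH:2]=[O:3]`

On the left, the trifluoromethyl group sits on C8, the carbon end of the nitrile sulfide, and the aldehyde carbon C2 of the partner has a neighbouring carbon that bears a methoxy group and a methyl group: `FC(F)(F)[C:8]#[N+:5][S-:7].CO[C@@H](C)[CH:2]=[O:3]>>CO[C@@H](C)[C@@H:2]1[S:7][N:5]=[C:8](C(F)(F)F)[O:3]1`. The step drawn here, read from left to right, is a 1,3-dipolar cycloaddition of a nitrile sulfide to a carbonyl group.

The first molecule is a short open chain: C8 is triple-bonded to N5, and N5 is singly bonded to S7, with a formal plus charge on N5 and a formal minus charge on S7. The second molecule is an aldehyde, where C2 bears one hydrogen and is double-bonded to O3. The right side holds one neutral molecule with a five-membered ring made of C2, S7, N5, C8 and O3. Two bonds form: C8-O3 and S7-C2. No bond is lost outright. O3-C2 drops to a single bond, and C8-N5, triple on the left, is double in the ring. In the product, C8 carries the trifluoromethyl group, and C2 is a new stereocentre, drawn with one configuration and bearing O3, S7, its hydrogen and the side chain.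

The comparison is of electronic energies in the gas phase; the two levels differ in how the energy is computed, not in the structures: the geometries are those of B3LYP-D3(BJ)/def2-SVP; by reaction energy is meant the difference between the separate, relaxed molecules of the two sides. At B3LYP-D3(BJ)/def2-SVP this step's reaction energy is -41.7 kcal/mol; at ωB97M-V/def2-TZVP it is -50.4 kcal/mol: a shift of -8.7 kcal/mol. Among the 63 steps counted for this class, the median shift is -8.3 kcal/mol and eight of ten fall between -10.0 kcal/mol and -6.9 kcal/mol; among those counted, this step lies inside that span. Given a further step of the class, the estimate of the reaction energy at ωB97M-V/def2-TZVP is the value at B3LYP-D3(BJ)/def2-SVP less 8.3 kcal/mol, usually to within 1.7 kcal/mol (how far that span reaches from its median); that margin is on the change of level alone. For this step the rule yields -41.7 kcal/mol less 8.3 kcal/mol, that is -50.0 kcal/mol; at ωB97M-V/def2-TZVP the calculation gives -50.4 kcal/mol, 0.4 kcal/mol away, inside the margin.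

How often such an estimate holds was counted on some computed cases of the class; for further cases it may hold less often.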